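I start from the drawing: `C/[CH:6]=[CH:2]\N.N/[N:9]=[CH:8]\O>>C[CH:6]1[CH:8](O)[N:9](N)[CH:2]1N`. The forecaster thought this was a cycloaddition of two double bonds, and it judged that an even closure would be electronically unfavourable. It expected the two new bonds to form to very different extents. Good. I note that and keep going.

Now I read the structures for myself. Partner A is `C/[CH:6]=[CH:2]\N`, which bears C2 and C6, and partner B is `N/[N:9]=[CH:8]\O`, which bears C8 and N9. C6 carries the methyl group and C2 carries the amino group. C8 carries the hydroxyl group and N9 carries an amino group. Each partner brings one double bond. C6-C8 forms. C2-N9 forms. C2-C6 drops to a single bond. C8-N9 drops to a single bond. The product ring has four atoms: C2, C6, C8 and N9. That is all the drawing tells me, so I commit to it and return to the forecaster's chain of thought.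

The forecaster reasoned that the amino group on C2 would push electron density onto C6. It concluded that C6 should be the nucleophilic carbon. It argued that the hydroxyl group on C8 and the amino group on N9 would both donate into the carbon-nitrogen double bond. It judged that C8 would be a weak electrophile and that N9 would be a fair nucleophile. It pictured C6 reaching for C8 and N9 then swinging onto C2. The forecaster expected a short carbon-carbon distance at the transition state and a long carbon-nitrogen distance. It reasoned that the donors on the imine would push the barrier up. It pictured one bond largely made and one barely started, and it judged that this would put the transition state in the central region of the path.

Those expectations are on the table. Now I turn to the calculation, one question at a time.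

How long is the carbon-carbon contact? The optimised saddle point has C6-C8 at 1.92 Å at the transition state, set beside C6-C8 at 1.54 Å at the product end of the path. On this distance, the blind forecast of 2.05 Å for C6-C8 at the transition state was 0.13 Å too long, which counts as a hit.

What about the other new bond? The computed path has C2-N9 at 2.25 Å, set beside C2-N9 at 1.48 Å at the product end of the path. The blind forecast of 2.55 Å for C2-N9 at the transition state was 0.30 Å too long.

Next question: how far have the bonds come? I fix the terms before I answer: bond orders are Wiberg bond orders in the IAO basis and charges are IAO charges. The two new bonds carry a bond order of 0.49 for C6-C8 at the transition state and a bond order of 0.23 for C2-N9. The two drawn double bonds stand at a bond order of 1.17 for C2-C6 and a bond order of 1.20 for C8-N9. I put these on a common scale. C6-C8 stands at 51% of its change in bond order, and C2-N9 stands at 24% of its change in bond order. On average the two forming bonds stand at 37% of their change in bond order. Beside that stands a synchronicity of 0.64 at the transition state. As for the place of this saddle point along the path, the blind forecast that the transition state would be central does not hold: this is an early transition state. I also want the overall shape of the path. Along the path the bonds change in one stage.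

Where does the charge go? I look at two atoms at both points of the path. The computed path pairs C2 with a charge of -0.03 e at the reactant end of the path with C2 with a charge of 0.13 e at the transition state. For the nitrogen it pairs N9 with a charge of -0.31 e at the reactant end of the path with N9 with a charge of -0.51 e at the transition state. Now the partners as wholes. Partner A has given up 0.27 e of charge at the transition state, and partner B has taken up 0.27 e of charge at the transition state.

Now I need energies, and I settle the convention before any of them appears. Unless something else is named, an energy here is an electronic energy at B3LYP-D3(BJ)/def2-SVP in the gas phase, and a barrier is counted from the complex of the two partners. Which orbital pairing sits closer? The gap from the HOMO of partner A to the LUMO of partner B, 5.9 eV, is smaller than the gap from the HOMO of partner B to the LUMO of partner A, 7.8 eV. What does it cost to bring each partner into shape? The electronic distortion energy of partner A at B3LYP-D3(BJ)/def2-SVP in the gas phase, 10.9 kcal/mol, is smaller than that of partner B, 21.2 kcal/mol.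

Two energies remain. Closing the ring comes with a 3.3 kcal/mol reaction energy in electronic energy between the minima at the two ends of the path at B3LYP-D3(BJ)/def2-SVP in the gas phase. For the climb itself, the calculation arrives at a barrier in electronic energy above the complex of the two partners at B3LYP-D3(BJ)/def2-SVP in the gas phase that comes to 57.6 kcal/mol. The blind forecast of 30.0 kcal/mol for the barrier in electronic energy above the complex of the two partners at B3LYP-D3(BJ)/def2-SVP in the gas phase was 27.6 kcal/mol too low. For steps of this kind the more reliable ωB97M-V/def2-TZVP puts the reaction energy about 7 kcal/mol lower than B3LYP-D3(BJ)/def2-SVP does, which would make it about -4 kcal/mol for this step. In electronic energy the step is therefore downhill, not uphill.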